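`O=c1o[cH:8][cH:2][cH:3][cH:5]1.COB(OC)/[CH:1]=[CH:7]/C`

Notes for later, on a pyrone ring and an open-chain alkene. Start with what sits on the reacting atoms. The pyrone is a six-membered ring of five carbons and one oxygen, with a carbonyl group on one ring carbon. C5 stands right next to that carbonyl carbon and bears one hydrogen. C8 stands at the other end of the chain C5, C3, C2, C8; it also bears one hydrogen and is bonded to the ring oxygen. In the other molecule, C1 and C7 share the double bond. C1 carries the boron with its two methoxy groups, and C7 carries the methyl group. Each of these two carbons also has one hydrogen.

The step as drawn: `O=c1o[cH:8][cH:2][cH:3][cH:5]1.COB(OC)/[CH:1]=[CH:7]/C>>COB(OC)[C@@H:1]1[C@H:5]2C(=O)O[C@H:8]([CH:2]=[CH:3]2)[C@H:7]1C`. The step drawn here, read from left to right, is a Diels-Alder reaction of a 2-pyrone with an alkene.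

Now the bookkeeping, read off the drawing. No bond breaks here. C5-C1 is a new bond and C8-C7 is a new bond, which pairs the boron-bearing carbon with the carbon next to the carbonyl, and the methyl-bearing carbon with the carbon on the ring oxygen. C1-C7 drops to a single bond, and so do C5-C3 and C2-C8. C3-C2 rises to a double bond. In the product the ester unit links C5 and C8 as a bridge, the boron stays on C1 and the methyl group stays on C7.

Setting for the numbers: what follows is electronic energy at B3LYP-D3(BJ)/def2-SVP in the gas phase wherever nothing else is named, with each barrier counted from the complex of the two partners. In the same way, charges are IAO charges and bond orders are Wiberg bond orders in the IAO basis.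

The atoms to watch along the path are C5 and C1, then C8 and C7. 26% into the stretch of the path in which the bonds change, the electronic energy at B3LYP-D3(BJ)/def2-SVP in the gas phase stands at 19.1 kcal/mol above the complex of the two partners; C5-C1 is 2.52 Å long (bond order 0.13), C8-C7 is 2.30 Å long (0.21).

Where does the transition state lie? The transition state lies at 44% of the stretch of the path in which the bonds change. How far have the bond changes come there? Judged by how far the bond changes have come at the transition state, 41% on average (under 40% early, over 60% late), the transition state is central; the per cent of the stretch says where it lies on the way, which is another measure. How high is that point? The calculation gives a barrier of 23.4 kcal/mol in electronic energy above the complex of the two partners at B3LYP-D3(BJ)/def2-SVP in the gas phase. Beside it stands a barrier of 25.1 kcal/mol in electronic energy above the complex of the two partners at ωB97M-V/def2-TZVP//B3LYP-D3(BJ)/def2-SVP in the gas phase. The path has a single stage.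

Back to the same four atoms, C5, C1, C8 and C7. 51% into the stretch of the path in which the bonds change, the electronic energy at B3LYP-D3(BJ)/def2-SVP in the gas phase stands at 22.6 kcal/mol above the complex of the two partners; C5-C1 is 2.30 Å long (bond order 0.39), C8-C7 is 1.96 Å long (0.58). At 51% of that stretch the path is not yet at its end: the energy there lies 34.7 kcal/mol above the minimum at the product end of the path. For the step as a whole, the calculation has a -12.1 kcal/mol reaction energy in electronic energy between the minima at the two ends of the path at B3LYP-D3(BJ)/def2-SVP in the gas phase. This step's reaction energy is better taken from ωB97M-V/def2-TZVP, which on the same geometries gives -19.7 kcal/mol.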